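Let us put the step on the board and read it: `C[CH2:1][OH:4].c1ccc([C:2](c2ncco2)=[O:9])cc1>>C[CH:1]=[O:4].c1ccc([C@@H:2](c2ncco2)[OH:9])cc1`. On the left, C1 carries a methyl group, the hydroxyl oxygen O4 and H1, and O4 carries H4. On the other partner, C2 carries a phenyl ring and a five-membered oxazole ring, joined through the ring carbon between its nitrogen and its oxygen, and C2 is double-bonded to O9. As drawn, from left to right, this step is an uncatalysed transfer of two hydrogens from an alcohol to a carbonyl group. Two bonds form, H1-C2 and H4-O9, and two break, H1-C1 and O4-H4. On the drawing, C1-O4 rises to a double bond and C2-O9 drops to a single bond.

What might we look for from these structures alone? The forecaster reasoned that neutral partners with no metal or acid to polarize the carbonyl would face a demanding transfer. The forecaster argued that H1 would have to leave a carbon that is only weakly activated. The forecaster expected that moving both hydrogens at once would cost a great deal. For the balance of the step, the forecaster reasoned that hydrogenating the aldehyde should release more energy than hydrogenating the ketone. The forecaster thought that conjugation with both rings should stabilize the ketone carbonyl and that reduction would lose this. The forecaster concluded that the transfer as written should cost energy.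

Now we need a number for the saddle point, and we fix our terms. The setting, unless another is named: electronic energy, ωB97M-V/def2-TZVP//B3LYP-D3(BJ)/def2-SVP, the gas phase, with a barrier measured from the separated molecules. For this pair the calculation finds a barrier that comes to 29.7 kcal/mol above the separated molecules, in electronic energy at ωB97M-V/def2-TZVP//B3LYP-D3(BJ)/def2-SVP in the gas phase. The blind forecast of 42.0 kcal/mol for the barrier in electronic energy above the separated molecules at ωB97M-V/def2-TZVP//B3LYP-D3(BJ)/def2-SVP in the gas phase lies 12.3 kcal/mol over the calculated value.

Next we ask where the count starts. The two partners can also meet as a complex, a minimum of its own at the reactant end of the path. From that complex we have a barrier that comes to 36.9 kcal/mol above the complex of the two partners, in electronic energy at ωB97M-V/def2-TZVP//B3LYP-D3(BJ)/def2-SVP in the gas phase. How far apart do the two zeros lie? Counted from the complex of the two partners the barrier in electronic energy at B3LYP-D3(BJ)/def2-SVP in the gas phase is 10.7 kcal/mol higher than counted from the separated molecules. The depth of the complex is no sharp number here: in a double-zeta basis close partners borrow each other's basis functions, and that lowers both the complex and the transition state by a few kcal/mol against the separated molecules.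

Now we turn to the method and leave the structures alone. One set of structures, the saddle point and the minima on both sides as optimised at B3LYP-D3(BJ)/def2-SVP, gives a barrier in electronic energy above the separated molecules in the gas phase of 22.3 kcal/mol at B3LYP-D3(BJ)/def2-SVP, 28.8 kcal/mol at M06-2X/6-311+G(d,p), 29.1 kcal/mol at ωB97X-D/def2-TZVP and 29.7 kcal/mol at ωB97M-V/def2-TZVP. We take the shifts one at a time. Set against B3LYP-D3(BJ)/def2-SVP, M06-2X/6-311+G(d,p)//B3LYP-D3(BJ)/def2-SVP raises the barrier, counted from the separated molecules, by 6.5 kcal/mol; both barriers are in electronic energy in the gas phase. Then, set against B3LYP-D3(BJ)/def2-SVP, ωB97X-D/def2-TZVP//B3LYP-D3(BJ)/def2-SVP raises the barrier, counted from the separated molecules, by 6.8 kcal/mol; both barriers are in electronic energy in the gas phase.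

Where does the step lead? The path shows a -0.1 kcal/mol reaction energy between the minima at the two ends of the path, in electronic energy at ωB97M-V/def2-TZVP//B3LYP-D3(BJ)/def2-SVP in the gas phase. The same minima have a 3.4 kcal/mol reaction energy between the minima at the two ends of the path, in electronic energy at B3LYP-D3(BJ)/def2-SVP in the gas phase. We also note a 0.2 kcal/mol reaction energy between the separate, relaxed molecules of the two sides, in electronic energy at ωB97M-V/def2-TZVP//B3LYP-D3(BJ)/def2-SVP in the gas phase. As for the balance of the two sides, the blind forecast of 6.0 kcal/mol for the reaction energy in electronic energy between the separate, relaxed molecules of the two sides at ωB97M-V/def2-TZVP//B3LYP-D3(BJ)/def2-SVP in the gas phase lies 5.8 kcal/mol over the calculated value.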